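`N[C:2](N)=[N:3]O.N[C:7](N)=[N:6]O>>N[C:2]1(N)[N:3](O)[C:7](N)(N)[N:6]1O` shows two molecules of the same hydroxyguanidine, each a carbon atom bearing two amino groups and a double bond to a nitrogen atom that carries a hydroxyl group. Two bonds form, C7-N3 and N6-C2, and the product holds a ring of four atoms in which carbon and nitrogen alternate. For the start of the computed path, the reactant end of the path is one complex in which the two partners lie side by side.

Reactant end of the path, transition state, product end: in that order, the Wiberg orders (IAO basis, at B3LYP-D3(BJ)/def2-SVP) of the bonds that change: C7-N3 0.00, 0.56, 0.91; N6-C2 0.00, 0.24, 0.91; C7-N6 1.66, 1.13, 0.90; C2-N3 1.66, 1.11, 0.90. Each new bond joins the hydroxyl-bearing nitrogen of one partner to the diamino carbon of the other, and at the transition state C7-N3, which forms, has gone through 61% of its change in bond order, the most among the bonds that form or break, and N6-C2, which forms, through 26%, the least. C7-N3 makes up 56% of the stretching of the two forming bonds in the transition state's imaginary mode (752i cm-1): the largest share.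

Atom by atom, the IAO charge, at B3LYP-D3(BJ)/def2-SVP, in e at the reactant end of the path, the transition state, the product end: C7 0.36, 0.40, 0.38; N6 -0.26, -0.43, -0.16; C2 0.36, 0.43, 0.38; N3 -0.26, -0.24, -0.16. N6 is the hydroxyl-bearing nitrogen drawn with a double bond to C7 on the reactant side and with single bonds to C7 and C2 in the ring; of the three places it is at the transition state that N6 is most negative: by 0.17 e against the reactant end of the path, by 0.27 e against the product end. Taken together, the labelled atoms bear more charge, whatever its sign, at the transition state than at either end of the path. Added up over the changing bonds that end at one atom, the Wiberg orders at the reactant end of the path, at the transition state and at the product end come to: N6 (N6-C2 and C7-N6): 1.66, 1.37, 1.81, lowest at the transition state. Of every 100 labelled atoms, in the steps computed for this set as this one was, that have two or more changing bonds and are more negative at the transition state than at either end of the path, the sum of these bonds' orders is lowest at the transition state, by 0.10 or more against both ends, in 95, neither lowest nor highest by that much in 5, and highest in 0; N6 is one of the 95 with the lowest sum at the transition state. For the closure of the ring through C7-N3 and N6-C2 the calculation gives a barrier of 48.5 kcal/mol in electronic energy above the separated molecules at ωB97M-V/def2-TZVP//B3LYP-D3(BJ)/def2-SVP in the gas phase.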